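`C[C:7]1(C)[S:2][CH:3]=[CH:6][CH:9]=[C:8]1c1c(F)c(F)c(F)c(F)c1F>>C[C:7](C)=[C:8](c1c(F)c(F)c(F)c(F)c1F)/[CH:9]=[CH:6]\[CH:3]=[S:2]`

`C[C:7]1(C)[CH:8]=[CH:9][CH:6]=[CH:3][S:2]1>>C[C:7](C)=[CH:8]/[CH:9]=[CH:6]\[CH:3]=[S:2]`

Taken from left to right as drawn, the one reaction is a six-electron ring opening of a 2H-thiopyran, in which the bond from sulfur to the saturated ring carbon breaks, to an open-chain thiocarbonyl compound with a cis middle double bond and so is the other.

One group separates the two drawings: C8 carries a pentafluorophenyl group in the pentafluorophenyl member and a hydrogen atom in the hydrogen member. On the left-hand side of each reaction stands a six-membered ring of one sulfur atom and five carbon atoms. Walking round it from the sulfur, you pass S2, C3, C6, C9, C8 and C7, and C7 closes the ring back onto S2. C7 is the saturated ring carbon, and it bears two methyl groups. On the right-hand side the ring is gone, and an open chain takes its place, with C7 at one end and S2 at the other as the sulfur of a thiocarbonyl group. The bond changes are the same in both members. S2-C7 breaks. S2-C3 rises to a double bond, C7-C8 rises to a double bond, and C9-C6 rises to a double bond. C8-C9 drops to a single bond, and C6-C3 drops to a single bond. The changed group is therefore attached directly to an atom whose bonds change. On the left-hand side, C8 is a ring atom of the double bond to C9 and is joined to C7, the carbon that holds S2. On the right-hand side, C8 is the inner carbon of the double bond to C7.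

Structures are not part of the comparison: reactants and products are the gas-phase ones in both media; the level B3LYP-D3(BJ)/def2-SVP and electronic energy are common to the four reaction energies; both reaction energies are defined alike: the difference between the reactant and the product, each at its lowest located minimum, with the left-hand side subtracted; two reaction energies within 1.0 kcal/mol of each other are too close to call; otherwise the more negative one is named as the lower.

Taken in the gas phase, the reaction energy is 16.0 kcal/mol in the pentafluorophenyl member's case and 10.9 kcal/mol in the hydrogen member's: a difference of 5.1 kcal/mol, and the hydrogen member lies lower.

For the reaction energy in a conductor-like polarizable continuum model of toluene the calculation returns 15.3 kcal/mol for the pentafluorophenyl member and 9.6 kcal/mol for the hydrogen member; the two differ by 5.7 kcal/mol, with the hydrogen member the lower.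

The difference, the hydrogen member's reaction energy less the pentafluorophenyl member's, is itself a reaction energy: that of a formal exchange, the hydrogen member's reaction run forwards and the pentafluorophenyl member's run backwards.

Putting the conductor-like model of toluene in place of the gas phase shifts the pentafluorophenyl member's reaction energy by -0.7 kcal/mol and the hydrogen member's by -1.3 kcal/mol; the difference between the two changes by 0.6 kcal/mol, from -5.1 kcal/mol to -5.7 kcal/mol.

For 222 pairs from 205 reactions of the class, one reaction energy shifts by 0.7 kcal/mol and a pair's difference by 0.3 kcal/mol (median sizes); in eight pairs out of ten the difference changes by 0.6 kcal/mol at most; ranking is possible in the gas phase for 181 pairs: in the conductor-like model of toluene the ranking comes out the same in 177, opposite in none, too close to call in 4; this pair is part of that count.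

For one more pair from the class, take the difference in the conductor-like model of toluene to be its value in the gas phase: within 0.6 kcal/mol of that value eight times out of ten; of the 181 ranked pairs the ranking survives in 177; the 0.3 kcal/mol of a difference compares with 0.7 kcal/mol for a reaction energy on its own: at least double; the counts compare one setting with the other and give no verdict on the continuum model.

This pair's own difference changes by 0.6 kcal/mol between the two settings, within the rule's 0.6 kcal/mol; the hydrogen member stays the lower member, in the gas phase and in the conductor-like model of toluene.

How often such an estimate holds was counted on some computed cases of the class; for further cases it may hold less often.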